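`CS[c:2]1o[cH:4][cH:9][cH:8]1.C[C:6](C=O)=[CH2:1]`

Let us start at the board with the bonds. C2-C1 forms and C4-C6 forms; these are the two new bonds between the furan `CS[c:2]1o[cH:4][cH:9][cH:8]1` and the enal `C[C:6](C=O)=[CH2:1]`. Inside the furan, C2-C8 drops to a single bond and C9-C4 drops to a single bond, while C8-C9 rises to a double bond. In the enal, C1-C6 drops to a single bond. The product we draw is `CS[C@@:2]12O[C@@H:4]([CH:9]=[CH:8]1)[C@:6](C)(C=O)[CH2:1]2`, with the oxygen bridging C2 and C4.

We note who carries what. C2 bears the methylthio group. C6 bears a methyl group and the aldehyde group, and C1 is the methylene end. At the saddle point the reacting atoms form a ring of six atoms, and the located structure is exo, with the enal s-cis.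

How high is the barrier for this step, and how does the number depend on the level we name beside it? We need a convention before we write any energy: barriers are counted from the separated molecules; unless something else is named they are given in electronic energy, in the gas phase, at B3LYP-D3(BJ)/def2-SVP. All geometries, the saddle point and the minima on both sides, come from that optimisation, and every other level is a single point on them.

For the step as optimised we write down a barrier of 17.0 kcal/mol in electronic energy above the separated molecules at B3LYP-D3(BJ)/def2-SVP in the gas phase. Beside it goes a reaction energy in electronic energy between the separate, relaxed molecules of the two sides at B3LYP-D3(BJ)/def2-SVP in the gas phase that comes to -6.8 kcal/mol.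

What does the dispersion term contribute here? Leaving it out, the calculation gives a barrier of 28.0 kcal/mol in electronic energy above the separated molecules at B3LYP/def2-SVP//B3LYP-D3(BJ)/def2-SVP in the gas phase. Stated as a difference, at B3LYP-D3(BJ)/def2-SVP, in electronic energy, the D3(BJ) dispersion term lowers the barrier, counted from the separated molecules, by 11.0 kcal/mol.

Now we keep the dispersion term and change the basis set. With the Pople basis we obtain a barrier of 16.9 kcal/mol in electronic energy above the separated molecules at B3LYP-D3(BJ)/6-31G(d)//B3LYP-D3(BJ)/def2-SVP in the gas phase. On the board this reads as follows: set against B3LYP-D3(BJ)/def2-SVP, B3LYP-D3(BJ)/6-31G(d)//B3LYP-D3(BJ)/def2-SVP moves the barrier, counted from the separated molecules, by 0.1 kcal/mol, which counts as about the same, both in electronic energy in the gas phase.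

Then the triple-zeta basis, where the computed value is a barrier of 22.3 kcal/mol in electronic energy above the separated molecules at B3LYP-D3(BJ)/def2-TZVP//B3LYP-D3(BJ)/def2-SVP in the gas phase. As for the shift, set against B3LYP-D3(BJ)/def2-SVP, B3LYP-D3(BJ)/def2-TZVP//B3LYP-D3(BJ)/def2-SVP raises the barrier, counted from the separated molecules, by 5.2 kcal/mol, both in electronic energy in the gas phase. The same single points yield a reaction energy in electronic energy between the separate, relaxed molecules of the two sides at B3LYP-D3(BJ)/def2-TZVP//B3LYP-D3(BJ)/def2-SVP in the gas phase that comes to -1.0 kcal/mol.

Two further levels remain. For the first of them, set against B3LYP-D3(BJ)/def2-SVP, M06-2X/6-311+G(d,p)//B3LYP-D3(BJ)/def2-SVP raises the barrier, counted from the separated molecules, by 2.2 kcal/mol, both in electronic energy in the gas phase. For the second, set against B3LYP-D3(BJ)/def2-SVP, ωB97M-V/def2-TZVP//B3LYP-D3(BJ)/def2-SVP raises the barrier, counted from the separated molecules, by 5.0 kcal/mol, both in electronic energy in the gas phase. Outside that comparison, ωB97M-V/def2-TZVP, which benchmarks usually find more accurate, gives this step a barrier of 22.0 kcal/mol and a reaction energy of -11.7 kcal/mol on the same geometries.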